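What can be read off the drawings before any number is asked for? The methyl member is `C/[C:4](O)=[N:2]/[C:1](C)=[CH:7]\C>>C[C:4]1(O)[N:2]=[C:1](C)[CH:7]1C`, the hydroxy member `C/[C:4](O)=[N:2]/[C:1](O)=[CH:7]\C>>C[C@@:4]1(O)[N:2]=[C:1](O)[C@H:7]1C`. In both reactants a chain of four atoms runs C4, N2, C1, C7. C4 bears a methyl and a hydroxy group, and C7 bears a hydrogen and a methyl group. In the product the new bond C4-C7 forms, and the four atoms make a ring. C1-C7 drops to a single bond, C4-N2 drops to a single bond, and C1-N2 rises to a double bond. The one group that varies stands on C1. C1 takes no part in the new bond itself. It is bonded to C7, one end of that bond, and it belongs to two of the bonds whose order changes.

What would one say without a calculation? The forecaster reasoned that C4 is the electrophilic terminus and C7 the nucleophilic one. It reasoned that an oxygen lone pair on C1 should push electron density onto C7, whereas a methyl group was thought to give only weak donation. The forecaster argued that the hydroxy group would also stabilise the double bond emerging between N2 and C1, and that this help should be partly felt at the saddle point. The forecaster concluded that the hydroxy member should have the cheaper closure, with a limited gap between the two barriers.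

Which energies are meant has to be fixed next: energies are given in electronic energy at B3LYP-D3/TZVP in the gas phase, unless something else is named, and a barrier is counted from the reactant as the data set optimised it on its own. The energies are the RGD1 data set's own, at B3LYP-D3/TZVP; the set assigned each saddle point to its reaction with a trained classifier and reports no path followed from any of them at a DFT level; bond orders and charges are ours, at B3LYP-D3(BJ)/def2-SVP on the data set's geometries.

How do the two barriers compare? The calculation gives that the barrier in electronic energy at B3LYP-D3/TZVP in the gas phase (above the reactant as the data set optimised it on its own) of the hydroxy member lies 10.8 kcal/mol below that of the methyl member. On which member lies below: the blind forecast that the hydroxy member would have the lower barrier holds: the barrier in electronic energy at B3LYP-D3/TZVP in the gas phase (above the reactant as the data set optimised it on its own) for the hydroxy member, 43.4 kcal/mol, is lower than that for the methyl member, 54.2 kcal/mol. On the size of the gap: the blind forecast of 3.0 kcal/mol for the gap by which the hydroxy member would lie below the other, both barriers taken in electronic energy at B3LYP-D3/TZVP in the gas phase (above the reactant as the data set optimised it on its own), came out 7.8 kcal/mol too small.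

What does each saddle point show? One convention is needed for that: by bond order is meant the Wiberg bond order in the IAO basis, by charge the IAO charge, at B3LYP-D3(BJ)/def2-SVP on the data set's geometries. The bond to ask about is C4-C7. On how far it has come: C4-C7 stands at 47% of its change in bond order at the transition state of the methyl member, and C4-C7 stands at 42% of its change in bond order at the transition state of the hydroxy member. On the position of the saddle point the calculation finds that the transition state is central in both members.

What charge sits on the two ends of the new bond? For C7, the neighbour of the varied position, the calculation gives that the charge on C7 at the transition state of the hydroxy member, -0.28 e, is more negative than that at the transition state of the methyl member, -0.25 e. At the other end it shows C4 with a charge of 0.37 e at the transition state of the methyl member and C4 with a charge of 0.39 e at the transition state of the hydroxy member.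

What remains is the energy of the ring against the open chain, where the calculation gives that the reaction energy in electronic energy at B3LYP-D3/TZVP in the gas phase (between the molecules of the two sides, each as the data set optimised it on its own) for the hydroxy member, 2.6 kcal/mol, is lower than that for the methyl member, 11.2 kcal/mol.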